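`CC[C:5]#[N+:9][CH2-:4].C[C:1]1=[CH:7]C1`

Start with the bonds, because that is all you have in front of you. C5-C7 forms and C4-C1 forms; these are the two new bonds of the step. The whole reaction is `CC[C:5]#[N+:9][CH2-:4].C[C:1]1=[CH:7]C1>>CC[C:5]1=[N:9][CH2:4][C@@:1]2(C)C[C@@H:7]12`.

Who brings which atom? The chain `CC[C:5]#[N+:9][CH2-:4]` carries C4, N9 and C5 in a row: C4 is the methylene end with the formal negative charge, N9 bears the formal positive charge, and C5 holds the ethyl group. The ring `C[C:1]1=[CH:7]C1` carries C1 and C7, joined by a double bond inside a three-membered ring, and C1 has the methyl group. In the drawn structures C7-C1 drops to a single bond, and C5-N9 drops from a triple to a double bond.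

What comes out? In `CC[C:5]1=[N:9][CH2:4][C@@:1]2(C)C[C@@H:7]12` you can follow C5, N9, C4, C1 and C7 round a five-membered ring, and the three-membered ring is still there, sharing the C7-C1 edge with it.

Now the questions that the drawing leaves open. How high is the saddle point above the two separate molecules? What does the step give back in energy? And how does each answer read at another level, when the structures are left as they were optimised? You need a convention for that: the level is B3LYP-D3(BJ)/def2-SVP in the gas phase and the energies are given in electronic energy, unless something else is named; a barrier is counted from the separated molecules.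

At the geometry's own level, you find a 1.4 kcal/mol barrier in electronic energy above the separated molecules at B3LYP-D3(BJ)/def2-SVP in the gas phase. On the product side there is a reaction energy of -95.9 kcal/mol in electronic energy between the separate, relaxed molecules of the two sides at B3LYP-D3(BJ)/def2-SVP in the gas phase.

Take the levels by their names, beginning with the one nearest in name to the home level. On the same geometries you get a 3.2 kcal/mol barrier in electronic energy above the separated molecules at B3LYP-D3(BJ)/def2-TZVP//B3LYP-D3(BJ)/def2-SVP in the gas phase. What is the shift? Set against B3LYP-D3(BJ)/def2-SVP, B3LYP-D3(BJ)/def2-TZVP//B3LYP-D3(BJ)/def2-SVP raises the barrier, counted from the separated molecules, by 1.8 kcal/mol, both in electronic energy in the gas phase. Its product side reads as a reaction energy of -91.0 kcal/mol in electronic energy between the separate, relaxed molecules of the two sides at B3LYP-D3(BJ)/def2-TZVP//B3LYP-D3(BJ)/def2-SVP in the gas phase.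

Next in line, the computed value is a 0.7 kcal/mol barrier in electronic energy above the separated molecules at PBE0-D3(BJ)/def2-SVP//B3LYP-D3(BJ)/def2-SVP in the gas phase. As for the shift, set against B3LYP-D3(BJ)/def2-SVP, PBE0-D3(BJ)/def2-SVP//B3LYP-D3(BJ)/def2-SVP moves the barrier, counted from the separated molecules, by 0.7 kcal/mol, which counts as about the same, both in electronic energy in the gas phase. With it goes a reaction energy of -106.4 kcal/mol in electronic energy between the separate, relaxed molecules of the two sides at PBE0-D3(BJ)/def2-SVP//B3LYP-D3(BJ)/def2-SVP in the gas phase.

Its partner by name has a 2.1 kcal/mol barrier in electronic energy above the separated molecules at PBE0-D3(BJ)/def2-TZVP//B3LYP-D3(BJ)/def2-SVP in the gas phase. Here, set against B3LYP-D3(BJ)/def2-SVP, PBE0-D3(BJ)/def2-TZVP//B3LYP-D3(BJ)/def2-SVP moves the barrier, counted from the separated molecules, by 0.7 kcal/mol, which counts as about the same, both in electronic energy in the gas phase. The energy of the step appears as a reaction energy of -102.9 kcal/mol in electronic energy between the separate, relaxed molecules of the two sides at PBE0-D3(BJ)/def2-TZVP//B3LYP-D3(BJ)/def2-SVP in the gas phase.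

Two levels remain. For one of them, set against B3LYP-D3(BJ)/def2-SVP, ωB97X-D/6-311+G(d,p)//B3LYP-D3(BJ)/def2-SVP raises the barrier, counted from the separated molecules, by 2.9 kcal/mol, both in electronic energy in the gas phase. It comes with a reaction energy of -102.6 kcal/mol in electronic energy between the separate, relaxed molecules of the two sides at ωB97X-D/6-311+G(d,p)//B3LYP-D3(BJ)/def2-SVP in the gas phase. For the other, set against B3LYP-D3(BJ)/def2-SVP, ωB97X-D/def2-TZVP//B3LYP-D3(BJ)/def2-SVP raises the barrier, counted from the separated molecules, by 3.8 kcal/mol, both in electronic energy in the gas phase. Beside that stands a reaction energy of -100.7 kcal/mol in electronic energy between the separate, relaxed molecules of the two sides at ωB97X-D/def2-TZVP//B3LYP-D3(BJ)/def2-SVP in the gas phase.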